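The bonds at stake in `Fc1ccccc1[C@:7]12O[C@H:6]([CH:9]=[CH:2]1)[C:4](C(F)(F)F)=[C:1]2C(F)(F)F>>Fc1ccccc1-[c:7]1o[cH:6][c:4](C(F)(F)F)[c:1]1C(F)(F)F.[CH:2]#[CH:9]` are C7-C2 and C6-C9, which break, with C7-C1, C4-C6, C9-C2 and C1-C4 changing their bond order. The step drawn here, read from left to right, is a retro-Diels-Alder loss of an alkyne from a 7-oxanorbornadiene to a furan.

The reactant, `Fc1ccccc1[C@@:7]12[CH:2]=[CH:9][C@@H:6](O1)[C:4](C(F)(F)F)=[C:1]2C(F)(F)F`, is a bicycle. A six-membered carbon ring runs through C7, C1, C4, C6, C9 and C2, and an unlabelled oxygen bridges C7 and C6 across that ring. C7 and C6 are the two bridgeheads, and two links of two carbons each join them: the double bond C1-C4 on one side and the double bond C9-C2 on the other. C7 is bonded to C1 and C2, and C6 to C4 and C9.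

The substituents sit as follows. C7 carries a phenyl ring with a fluorine on the carbon next to the point of attachment, and C6 carries one hydrogen. C1 and C4 each carry a trifluoromethyl group. C9 and C2 each carry one hydrogen.

The two bonds that break are C7-C2 at the fluorophenyl bridgehead and C6-C9 at the hydrogen-bearing one. The two-carbon link of C9 and C2 leaves as acetylene, `[CH:2]#[CH:9]`, and C9-C2 rises to a triple bond. Both carbon-oxygen bonds of the bridge stay in place. What remains is the furan `Fc1ccccc1-[c:7]1o[cH:6][c:4](C(F)(F)F)[c:1]1C(F)(F)F`, a five-membered ring of the oxygen, C7, C1, C4 and C6. In this ring C7-C1 and C4-C6 rise to double bonds, and C1-C4 drops to a single bond. C7 now bears the fluorophenyl group and C6 its hydrogen, each beside the oxygen, while the two trifluoromethyl groups stand side by side on C1 and C4.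

Counted from the reactant at its lowest located minimum: electronic energies, gas phase, geometries from B3LYP-D3(BJ)/def2-SVP throughout. -1.8 kcal/mol: by so much this step's barrier moves from B3LYP-D3(BJ)/def2-SVP, 36.7 kcal/mol, to B3LYP-D3(BJ)/def2-TZVP, 34.9 kcal/mol. Eight of ten of the 153 steps of its class computed alike show a move between -2.4 kcal/mol and -1.2 kcal/mol, with a median of -1.6 kcal/mol: this step lies inside that span. For a next step of this class computed alike: add the class's median to the barrier at B3LYP-D3(BJ)/def2-SVP and allow for 0.8 kcal/mol: so near the sum came to the barrier at B3LYP-D3(BJ)/def2-TZVP in eight of ten or more of these steps. For this step too the sum came within the allowance: 35.1 kcal/mol, 0.2 kcal/mol from its barrier at B3LYP-D3(BJ)/def2-TZVP.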